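`O=C1CC[N+:2](=[CH2:5])[N-:9]1.CC[C:1]#[C:8]C>>CC[C:1]1=[C:8](C)[CH2:5][N:2]2CCC(=O)[N:9]21`

`O=C1CC[N+:2](=[CH2:5])[N-:9]1.C[C:8]#[C:1]CO>>C[C:8]1=[C:1](CO)[N:9]2C(=O)CC[N:2]2[CH2:5]1`

Taken from left to right as drawn, each of the two reactions is a 1,3-dipolar cycloaddition of an azomethine imine to an alkyne.

One group separates the two reactions: C1 of the alkyne bears an ethyl group in the ethyl member and a hydroxymethyl group in the hydroxymethyl member. On the left-hand side of each reaction stand two molecules. One is the azomethine imine, a five-membered ring that holds a carbonyl group, and it is the same molecule in both members. In it, the negatively charged N9 is bonded to the carbonyl carbon and to the positively charged N2, and N2 is doubly bonded to the methylene carbon C5 outside the ring. The other is the alkyne, with a methyl group on C8 at the far end of the triple bond C8-C1. The right-hand side holds one neutral molecule, two five-membered rings that share a nitrogen-nitrogen bond. The new bonds are C5-C8 and N9-C1. No bonded pair of atoms is parted: C5-N2 drops to a single bond, and C8-C1, triple on the left-hand side, is double on the right-hand side. The changed group stands directly on C1 on both sides, and on the right-hand side C1 is also bonded to N9. The hydroxymethyl member has its oxygen two bonds from C1, where the ethyl member has a methyl end.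

A reaction energy is, for both members, the difference between the separate, relaxed molecules of the two sides, left-hand side subtracted from right-hand side; lower means more negative or less positive, and a lower member is named only where the two differ by more than 1.0 kcal/mol; only the kind of energy changes; level and medium stay B3LYP-D3(BJ)/def2-SVP and the gas phase; neither kind of energy has structures of its own: structures and harmonic frequencies are those of B3LYP-D3(BJ)/def2-SVP; each free energy is that of ideal gases at 1 atm and 298.15 K; both reactions join two molecules into one; the entropy lost with the free motion of two molecules enters only the free energy, with a plus sign.

The ethyl member has a reaction energy of -60.8 kcal/mol in electronic energy, the hydroxymethyl member one of -67.1 kcal/mol: the hydroxymethyl member is lower in reaction energy by 6.3 kcal/mol.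

The reaction energies in free energy are -40.8 kcal/mol (the ethyl member) and -46.1 kcal/mol (the hydroxymethyl member): the hydroxymethyl member is lower in reaction energy by 5.3 kcal/mol.

The hydroxymethyl member's reaction energy less the ethyl member's equals the energy of an exchange on paper, in which the hydroxymethyl member's reaction runs forwards and the ethyl member's backwards.

As the kind of energy changes, the ethyl member's reaction energy shifts by +20.0 kcal/mol, the hydroxymethyl member's by +21.0 kcal/mol; the difference was -6.3 kcal/mol and becomes -5.3 kcal/mol: a change of 1.0 kcal/mol.

For this class the count runs over 263 pairs, which draw on 257 reactions: a pair's difference changes by a median of 0.5 kcal/mol, against 18.0 kcal/mol for a reaction energy alone, both as sizes; in eight pairs out of ten the change is 1.0 kcal/mol or less; a lower member can be named in electronic energy in 197 pairs: in free energy the same member is lower in 194, the other in none, and the call is too close in 3; this pair is one of the pairs counted for the class.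

For one more pair from the class, the difference in electronic energy serves as the estimate in free energy, to within 1.0 kcal/mol eight times out of ten; the lower member stays the lower in 194 of 197 pairs that can be ranked; single reaction energies are shifted at least twice as much, 18.0 kcal/mol against 0.5 kcal/mol in the median; whether the harmonic treatment is right in itself, these counts do not say.

In this pair the difference changes by 1.0 kcal/mol, within the rule's 1.0 kcal/mol; in electronic energy as in free energy, the lower reaction energy belongs to the hydroxymethyl member.

How often such an estimate holds was counted on some computed cases of the class; for further cases it may hold less often.

On the same geometries the more reliable ωB97M-V/def2-TZVP gives electronic reaction energies of -58.9 kcal/mol for the ethyl member and -63.8 kcal/mol for the hydroxymethyl member.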